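On the left stand two ketenes. In `CO[CH:8]=[C:9]=O`, C8 carries a methoxy group and one hydrogen, and C9 is the ketene carbon that bears the oxygen. In `CC(Cl)=[C:1]=[O:5]`, C1 is the ketene carbon that bears O5, and the carbon next to C1 carries a methyl group and a chlorine. The step drawn here, read from left to right, is a [2+2] cycloaddition of two ketenes to a 4-alkylidene beta-lactone (the diketene type).

Which bonds change? In `CO[C@H:8]1[C:9](=O)[O:5]/[C:1]1=C(\C)Cl`, C8 is joined to C1 and C9 is joined to O5. C8-C1 forms and C9-O5 forms. C8-C9 drops to a single bond, and C1-O5 drops to a single bond. C8, C9, O5 and C1 make up a four-membered ring, and C1 keeps a double bond to the carbon with the methyl group and the chlorine.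

The saddle point of this step and the minima on both sides were optimised at B3LYP-D3(BJ)/def2-SVP in gas phase. Every other level here is a single point on those geometries. How high is the barrier, and how far does its number differ from level to level? Energies are given in electronic energy at B3LYP-D3(BJ)/def2-SVP in the gas phase, unless something else is named, and a barrier is counted from the separated molecules.

What does each of the other levels do to the barrier? With the functional of the geometry kept and the basis set changed, in electronic energy in the gas phase, the change from B3LYP-D3(BJ)/def2-SVP to B3LYP-D3(BJ)/def2-TZVP//B3LYP-D3(BJ)/def2-SVP raises the barrier, counted from the separated molecules, by 2.8 kcal/mol. Next come two levels with a second functional, each with its own basis set. For the first of the two, in electronic energy in the gas phase, the change from B3LYP-D3(BJ)/def2-SVP to M06-2X/6-311+G(d,p)//B3LYP-D3(BJ)/def2-SVP raises the barrier, counted from the separated molecules, by 4.3 kcal/mol. For the second, in electronic energy in the gas phase, the change from B3LYP-D3(BJ)/def2-SVP to M06-2X/def2-TZVP//B3LYP-D3(BJ)/def2-SVP raises the barrier, counted from the separated molecules, by 4.7 kcal/mol. A third functional remains, and for it in electronic energy in the gas phase, the change from B3LYP-D3(BJ)/def2-SVP to PBE0-D3(BJ)/def2-TZVP//B3LYP-D3(BJ)/def2-SVP moves the barrier, counted from the separated molecules, by 0.8 kcal/mol, which counts as about the same.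

How high, then, is the barrier at each level? On the geometries optimised at B3LYP-D3(BJ)/def2-SVP, the saddle point's and those of the minima on both sides, the barrier in electronic energy above the separated molecules in the gas phase comes to 7.2 kcal/mol at B3LYP-D3(BJ)/def2-SVP, 10.0 kcal/mol at B3LYP-D3(BJ)/def2-TZVP, 11.5 kcal/mol at M06-2X/6-311+G(d,p), 12.0 kcal/mol at M06-2X/def2-TZVP and 8.0 kcal/mol at PBE0-D3(BJ)/def2-TZVP.

What of the whole step, from the two ketenes to the ring? For the geometry's own level, the calculation gives a reaction energy in electronic energy between the separate, relaxed molecules of the two sides at B3LYP-D3(BJ)/def2-SVP in the gas phase that comes to -45.2 kcal/mol. The first single point brings a reaction energy in electronic energy between the separate, relaxed molecules of the two sides at B3LYP-D3(BJ)/def2-TZVP//B3LYP-D3(BJ)/def2-SVP in the gas phase that comes to -38.6 kcal/mol. Then comes a reaction energy in electronic energy between the separate, relaxed molecules of the two sides at M06-2X/6-311+G(d,p)//B3LYP-D3(BJ)/def2-SVP in the gas phase that comes to -44.6 kcal/mol. Next stands a reaction energy in electronic energy between the separate, relaxed molecules of the two sides at M06-2X/def2-TZVP//B3LYP-D3(BJ)/def2-SVP in the gas phase that comes to -44.4 kcal/mol. The last single point brings a reaction energy in electronic energy between the separate, relaxed molecules of the two sides at PBE0-D3(BJ)/def2-TZVP//B3LYP-D3(BJ)/def2-SVP in the gas phase that comes to -48.1 kcal/mol.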